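`Fc1ccc(/[CH:8]=[S+:4]/[O-:1])cc1.FC(F)(F)[C:7]#[CH:2]>>Fc1ccc([C@@H:8]2[S:4][O:1][CH:2]=[C:7]2C(F)(F)F)cc1`

`CC(C)/[CH:8]=[S+:4]/[O-:1].FC(F)(F)[C:7]#[CH:2]>>CC(C)[C@H:8]1[S:4][O:1][CH:2]=[C:7]1C(F)(F)F`

Taken from left to right as drawn, each of the two reactions is a 1,3-dipolar cycloaddition of a sulfine (a thiocarbonyl oxide) to an alkyne.

The 4-fluorophenyl member and the isopropyl member have the same alkyne on the left-hand side, with a triple bond between C7 and C2, the trifluoromethyl group on C7 and a hydrogen on C2. Each member also has a sulfine on the left-hand side: C8 is doubly bonded to S4, and S4, with a formal positive charge, is singly bonded to O1, with a formal negative charge. The right-hand side of each member holds one molecule, a ring of five atoms in the sequence C8, S4, O1, C2, C7, and there S4 and O1 carry no formal charge. Two bonds are new on the right-hand side: C8-C7 and O1-C2 form and close the ring. No bond of the left-hand side is gone entirely. C8-S4 drops to a single bond, and C7-C2 drops to a double bond. The one group that is changed stands on C8: a 4-fluorophenyl group in the 4-fluorophenyl member, an isopropyl group in the isopropyl member. On both sides of each reaction this group sits directly on C8, an atom whose bonds change. On the left-hand side C8 carries the group and a hydrogen besides S4; on the right-hand side it carries them as a ring atom bonded to S4 and C7.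

Neither the kind of energy nor the medium changes: each number is an electronic reaction energy in the gas phase; structures are not part of the comparison: reactants and products are those optimised at B3LYP-D3(BJ)/def2-SVP for both levels; which member has the lower, that is the more negative, reaction energy is said only for differences above 1.0 kcal/mol; one definition serves both members: right-hand side less left-hand side, taken between the separate, relaxed molecules of the two sides.

Taken at B3LYP-D3(BJ)/def2-SVP, the reaction energy is -70.1 kcal/mol in the 4-fluorophenyl member's case and -75.5 kcal/mol in the isopropyl member's: a difference of 5.4 kcal/mol, and the isopropyl member lies lower.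

At ωB97M-V/def2-TZVP, -59.5 kcal/mol is computed as the reaction energy of the 4-fluorophenyl member, -61.2 kcal/mol as that of the isopropyl member; the two differ by 1.7 kcal/mol, with the isopropyl member the lower.

Run the isopropyl member's reaction forwards and the 4-fluorophenyl member's backwards, on paper: the energy of that exchange is the isopropyl member's reaction energy less the 4-fluorophenyl member's.

The step from B3LYP-D3(BJ)/def2-SVP to ωB97M-V/def2-TZVP changes the reaction energy of the 4-fluorophenyl member by +10.6 kcal/mol and that of the isopropyl member by +14.3 kcal/mol; the difference between the two changes by 3.7 kcal/mol, from -5.4 kcal/mol to -1.7 kcal/mol.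

Within the class (617 counted pairs from 500 reactions), by size, reaction energies shift by 11.7 kcal/mol in the median and differences change by 0.6 kcal/mol; eight in ten differences change by no more than 1.9 kcal/mol; a lower member can be named at B3LYP-D3(BJ)/def2-SVP in 470 pairs: at ωB97M-V/def2-TZVP the same member is lower in 400, the other in none, and the call is too close in 70; this pair was itself counted for the class.

If a further pair from the class is to be judged, no correction is applied: the difference at B3LYP-D3(BJ)/def2-SVP is taken over at ωB97M-V/def2-TZVP, and eight times out of ten that misses by 1.9 kcal/mol or less; the lower member stays the lower in 400 of 470 pairs that can be ranked; one reaction energy alone shifts by 11.7 kcal/mol in the median, at least double the 0.6 kcal/mol of a difference; whether either level is right in itself, these counts do not say.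

This pair: a change of 3.7 kcal/mol in the difference, outside the 1.9 kcal/mol that covers eight pairs in ten; the isopropyl member stays the lower member, at B3LYP-D3(BJ)/def2-SVP and at ωB97M-V/def2-TZVP.

How often such an estimate holds was counted on some computed cases of the class; for further cases it may hold less often.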